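Reading the bonds that change off the drawing: `CS/[CH:1]=[CH:6]/[CH2:8][O:5][CH:9]=[CH2:2]>>CS[C@@H:1]([CH2:2][CH:9]=[O:5])[CH:6]=[CH2:8]`. The starting material is an allyl vinyl ether with a methylthio group on the far carbon of the allyl double bond; the product is an aldehyde with a new vinyl group beside the sulfur-bearing carbon. One bond forms, C2-C1, and one bond breaks, O5-C8. The reacting atoms make a ring of six atoms at the transition state, a boat.

In e, and in the order reactant end of the path, transition state, product end, the labelled atoms bear these IAO charges, at B3LYP-D3(BJ)/def2-SVP: C2 -0.40, -0.35, -0.29; C9 0.07, 0.15, 0.28; O5 -0.33, -0.44, -0.38; C8 -0.04, -0.14, -0.28; C6 -0.19, -0.18, -0.13; C1 -0.25, -0.20, -0.17.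

O5 is the ether oxygen, and C8 is the allylic methylene carbon bonded to it in the starting ether. In the calculation, on the way to the transition state O5 and C8 have become more negative by 0.11 e and 0.10 e: the two largest such shifts among the labelled atoms. About half of the shift in charge on the labelled atoms is done by the transition state.

Again reactant end, transition state, product end of the path: the Wiberg orders (IAO basis, at B3LYP-D3(BJ)/def2-SVP) of the bonds that change: C2-C1 0.00, 0.28, 0.99; O5-C8 0.93, 0.31, 0.00; C9-O5 1.08, 1.45, 1.91; C8-C6 1.02, 1.50, 1.96; C2-C9 1.86, 1.50, 1.01; C6-C1 1.84, 1.41, 1.03.

C2 is the terminal methylene carbon of the vinyl ether, and C1 is the alkene carbon that carries the methylthio group. Between this pair and the ether link, of the bonds that form or break, O5-C8, which breaks, has come furthest at the transition state, 67% of its change in bond order, and C2-C1, which forms, least, 28%. A synchronicity of 1 would mean that the bonds that form or break (C2-C1 and O5-C8) have all gone through the same share of their change in bond order at the transition state; it is 0.58, and the bonds that only change their order are not counted in it.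

O5 is held by the vinyl carbon C9 on one side and by C8 on the other, while C8 has the alkene carbon C6 as its second neighbour in the chain. Added up over the changing bonds that end at one atom, the Wiberg orders at the reactant end of the path, at the transition state and at the product end come to: O5 (O5-C8 and C9-O5): 2.01, 1.76, 1.91, lowest at the transition state; C8 (O5-C8 and C8-C6): 1.95, 1.81, 1.96, lowest at the transition state.

For the passage of the allyl vinyl ether through this boat-shaped ring, the computed result is a barrier in electronic energy above the reactant at its lowest located minimum at ωB97M-V/def2-TZVP//B3LYP-D3(BJ)/def2-SVP in the gas phase that comes to 37.6 kcal/mol.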